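The question is what happens in the step `COC(OC)[CH2:9][OH:3].C1C[C:1](=[O:4])C1>>COC(OC)[CH:9]=[O:3].C1C[CH:1]([OH:4])C1`: which bonds change, how high the barrier stands and what the transition state looks like.

The forecaster thought of a hydride and a proton crossing in one move: H9 would go from C9 to C1 as the hydride, while H3 would go from O3 to O4 as the proton. As drawn, from left to right, this step is an uncatalysed transfer of two hydrogens from an alcohol to a carbonyl group. Partner A is `COC([CH2:9][OH:3])OC`, which bears O3, H9, H3 and C9, and partner B is `[O:4]=[C:1]1CCC1`, which bears C1 and O4. The drawing settles the bookkeeping. Two bonds form, H9-C1 and H3-O4, and two break, H9-C9 and O3-H3. C9-O3 gains double-bond character and C1-O4 drops to a single bond, so partner A ends as an aldehyde and partner B as an alcohol. C9 carries O3 and two hydrogens, one of them H9, and its other neighbour is a carbon bearing two methoxy groups. The ring of partner B has four carbon atoms.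

The forecaster reasoned that with no catalyst to polarize either partner, the two hydrogens in flight would have to organize the electron flow alone. The forecaster judged the methoxy-bearing carbon to be inductively withdrawing, and it reasoned that this group would do little to help the hydride leave C9. It thought that changing C1 from trigonal to tetrahedral in the small ring would make the ketone more willing to take the hydride. That gain should partly offset the cost of turning a primary alcohol into an aldehyde. The step should therefore be close to thermoneutral, and the transition state should lie near the middle of the path. The forecaster judged the hydride transfer to be the more demanding part, and it reasoned that this transfer would set the height of the barrier. The forecaster pictured both oxygen-hydrogen distances stretched beyond a normal bond and similar in length. It also expected the forming bond to O4 to be slightly shorter than the breaking bond to O3, because the ketone oxygen should be a strong acceptor once the hydride had begun to arrive at C1.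

Now the calculation. The setting, unless another is named: electronic energy, ωB97X-D/def2-SVP//B3LYP-D3(BJ)/def2-SVP, the gas phase, with a barrier measured from the complex of the two partners. The frontier orbitals of the two partners come next, with the HOMO of partner A at -7.2 eV at B3LYP-D3(BJ)/def2-SVP and the LUMO of partner B at -0.8 eV at B3LYP-D3(BJ)/def2-SVP. The gap from the HOMO of partner A to the LUMO of partner B at B3LYP-D3(BJ)/def2-SVP, 6.4 eV, is smaller than the gap from the HOMO of partner B to the LUMO of partner A at B3LYP-D3(BJ)/def2-SVP, 8.2 eV.

What does the climb to the saddle point cost, and what pays for it? The answer divides into distortion and interaction. The electronic distortion energy of partner B at B3LYP-D3(BJ)/def2-SVP in the gas phase, 17.4 kcal/mol, is smaller than that of partner A, 55.6 kcal/mol. The 55.6 kcal/mol of electronic energy to distort partner A, the 17.4 kcal/mol of electronic energy to distort partner B and the electronic interaction energy of -48.8 kcal/mol between them add up to the barrier of 24.2 kcal/mol in electronic energy above the separated molecules at B3LYP-D3(BJ)/def2-SVP in the gas phase. The step itself faces a 36.1 kcal/mol barrier in electronic energy above the complex of the two partners at ωB97X-D/def2-SVP//B3LYP-D3(BJ)/def2-SVP in the gas phase. The blind forecast of 36.0 kcal/mol for the barrier in electronic energy above the complex of the two partners at ωB97X-D/def2-SVP//B3LYP-D3(BJ)/def2-SVP in the gas phase turned out 0.1 kcal/mol too low, which counts as a hit. For the overall change, the calculation has a reaction energy that comes to 9.1 kcal/mol in electronic energy between the minima at the two ends of the path at ωB97X-D/def2-SVP//B3LYP-D3(BJ)/def2-SVP in the gas phase. At this level and between these minima, the step is more uphill than the forecaster's guess of close to thermoneutral.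

The geometry of the moving hydrogens is the next matter. On the side of the hydroxyl group, the optimised structures have an O3-H3 distance of 0.97 Å at the reactant end of the path and an O3-H3 distance of 1.24 Å at the transition state. The forecast of 1.24 Å for O3-H3 turned out exactly right, which counts as a hit. At the receiving oxygen, the saddle point has an H3-O4 distance of 1.16 Å. The forecast of 1.18 Å for H3-O4 turned out 0.02 Å too long, which counts as a hit. The path closes there with an H3-O4 distance of 0.97 Å at the product end of the path. Between the two carbons, the computed saddle point has an H9-C9 distance of 1.32 Å at the transition state and an H9-C1 distance of 1.33 Å.

How far have the bonds come? By bond order is meant the Wiberg bond order in the IAO basis, at B3LYP-D3(BJ)/def2-SVP. The bond order of H9-C1 at the transition state, 0.45, and that of H3-O4, 0.48, are about the same, and the bond order of H9-C9 at the transition state, 0.47, is larger than that of O3-H3, 0.40. The two carbon-oxygen bonds stand at a bond order of 1.33 for C9-O3 at the transition state and a bond order of 1.30 for C1-O4. For the hydride, H9-C9 stands at 50% of its change in bond order, and H9-C1 stands at 48% of its change in bond order. At the transition state, H9-C9 and H9-C1 are about equally far along. For the proton, O3-H3 stands at 55% of its change in bond order at the transition state, and H3-O4 stands at 56% of its change in bond order. H3-O4 and O3-H3 are about equally far along at the transition state. On average the four forming and breaking bonds stand at 52% of their change in bond order at the transition state, and the step shows a synchronicity of 0.96 at the transition state. The blind forecast that the transition state would be central holds: this is a central transition state.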